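`FC(F)(F)[C:3](=[NH:2])[O:9][CH2:8]/[CH:1]=[CH:6]/c1ccco1`

The ring of atoms in which the bonds change has six members at the saddle point, N2, C3, O9, C8, C1 and C6, arranged as a chair, in the step `FC(F)(F)[C:3](=[NH:2])[O:9][CH2:8]/[CH:1]=[CH:6]/c1ccco1>>FC(F)(F)[C:3]([NH:2][C@@H:6](c1ccco1)[CH:1]=[CH2:8])=[O:9]`.

As drawn, from left to right, this step is a [3,3]-sigmatropic rearrangement of an allylic imidate to an amide (the Overman type).

What is the reactant? C3 is the imidate carbon. It carries the trifluoromethyl group, a double bond to the nitrogen N2, which bears one hydrogen, and a single bond to the oxygen O9. O9 is bonded to the methylene carbon C8, and C8 is joined to C1. C1 and C6 share a trans double bond and each bears one hydrogen. C6 also carries a furan ring, attached through the ring carbon next to the furan oxygen.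

Which bonds change? N2-C6 forms, joining the nitrogen to the carbon that bears the furan ring. O9-C8 breaks. C3-O9 rises to a double bond, and N2-C3 drops to a single bond. C8-C1 rises to a double bond, and C1-C6 drops to a single bond.

What is new in the product? It is a secondary trifluoroacetamide, with O9 as the carbonyl oxygen on C3 and N2 bearing C3, C6 and one hydrogen. C6 is a stereocentre, drawn in one configuration, with four different substituents: N2, the furan ring, C1 and a hydrogen. C8 is the methylene end of a terminal vinyl group.

The two barriers are taken from the reactant at its lowest located minimum; one level serves throughout, B3LYP-D3(BJ)/def2-SVP in the gas phase, for geometries and harmonic frequencies too; in this class one molecule passes through the saddle point.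

No vibration is ever at rest; what all of them keep at absolute zero is the zero-point energy, and its change enters the barrier.

For this step the calculation gives 31.6 kcal/mol in electronic energy and 30.0 kcal/mol with zero-point energy: its correction is -1.6 kcal/mol.

Counted over 226 of the class's steps, the correction has a median of -1.2 kcal/mol; the middle four fifths reach from -1.7 kcal/mol to -0.9 kcal/mol; the step told here lies inside that range.

The rule to carry over: electronic barrier less 1.2 kcal/mol gives the barrier with zero-point energy, within 0.5 kcal/mol for at least four in five counted steps.

On this step the rule predicts 30.4 kcal/mol, the calculation finds 30.0 kcal/mol, 0.4 kcal/mol away, inside the margin.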